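Before any number, what can a sceptic trust? Only the drawing: `O=[C:4]1[CH:9]=[C:6](Cl)[C@H:3]1Br>>O=[C:4]=[CH:9]/[C:6](Cl)=[CH:3]\Br`. The four-membered ring of the reactant runs C4, C9, C6, C3. C4 carries the carbonyl oxygen, C9 carries one hydrogen, C6 carries chlorine, and C3 carries bromine and one hydrogen. The bond to be cut therefore joins the carbonyl carbon to the carbon that bears bromine. C4-C3 breaks. C6-C3 rises to a double bond, C9-C6 drops to a single bond, and C4-C9 rises to a double bond.

The step drawn here, read from left to right, is an electrocyclic ring opening of a cyclobutenone to a vinylketene.

The saddle point and the minima on both sides were optimised at B3LYP-D3(BJ)/def2-SVP, and every other level here is a single point on those structures. What has to be known? How high does the saddle point stand, what number does each level assign to it, and where does the product lie? The level is B3LYP-D3(BJ)/def2-SVP in the gas phase and the energies are given in electronic energy, unless something else is named; a barrier is counted from the reactant at its lowest located minimum.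

The level that supplied the structures returns a barrier in electronic energy above the reactant at its lowest located minimum at B3LYP-D3(BJ)/def2-SVP in the gas phase that comes to 28.7 kcal/mol. What remains with the dispersion term taken away? The calculation gives a barrier in electronic energy above the reactant at its lowest located minimum at B3LYP/def2-SVP//B3LYP-D3(BJ)/def2-SVP in the gas phase that comes to 29.3 kcal/mol. What does another basis set say? The same structures carry a barrier in electronic energy above the reactant at its lowest located minimum at B3LYP/6-31G(d)//B3LYP-D3(BJ)/def2-SVP in the gas phase that comes to 29.4 kcal/mol. Now a second functional on the earlier basis set: the single point delivers a barrier in electronic energy above the reactant at its lowest located minimum at PBE0-D3(BJ)/def2-SVP//B3LYP-D3(BJ)/def2-SVP in the gas phase that comes to 31.9 kcal/mol. A third functional on that basis set yields a barrier in electronic energy above the reactant at its lowest located minimum at ωB97X-D/def2-SVP//B3LYP-D3(BJ)/def2-SVP in the gas phase that comes to 33.9 kcal/mol. Last, functional and basis set both differ, and the answer is a barrier in electronic energy above the reactant at its lowest located minimum at ωB97M-V/def2-TZVP//B3LYP-D3(BJ)/def2-SVP in the gas phase that comes to 31.9 kcal/mol.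

Where does the product lie, level by level? The level of the structures assigns a reaction energy in electronic energy between the separate, relaxed molecules of the two sides at B3LYP-D3(BJ)/def2-SVP in the gas phase that comes to -4.5 kcal/mol. With the dispersion term taken away comes a reaction energy in electronic energy between the separate, relaxed molecules of the two sides at B3LYP/def2-SVP//B3LYP-D3(BJ)/def2-SVP in the gas phase that comes to -4.3 kcal/mol. The other basis set brings a reaction energy in electronic energy between the separate, relaxed molecules of the two sides at B3LYP/6-31G(d)//B3LYP-D3(BJ)/def2-SVP in the gas phase that comes to -2.0 kcal/mol. The second functional returns a reaction energy in electronic energy between the separate, relaxed molecules of the two sides at PBE0-D3(BJ)/def2-SVP//B3LYP-D3(BJ)/def2-SVP in the gas phase that comes to -0.1 kcal/mol. The third one yields a reaction energy in electronic energy between the separate, relaxed molecules of the two sides at ωB97X-D/def2-SVP//B3LYP-D3(BJ)/def2-SVP in the gas phase that comes to -0.3 kcal/mol. The last level gives a reaction energy in electronic energy between the separate, relaxed molecules of the two sides at ωB97M-V/def2-TZVP//B3LYP-D3(BJ)/def2-SVP in the gas phase that comes to -2.1 kcal/mol.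

How far, then, does each barrier stand from that of the level of the structures? The dispersion term comes first: at B3LYP-D3(BJ)/def2-SVP, in electronic energy, the D3(BJ) dispersion term moves the barrier, counted from the reactant at its lowest located minimum, by 0.6 kcal/mol, which counts as about the same. For the other basis set, set against B3LYP-D3(BJ)/def2-SVP, B3LYP/6-31G(d)//B3LYP-D3(BJ)/def2-SVP moves the barrier, counted from the reactant at its lowest located minimum, by 0.7 kcal/mol, which counts as about the same, both in electronic energy in the gas phase (this shift includes the effect of dropping the dispersion correction). Turning to the second functional, set against B3LYP-D3(BJ)/def2-SVP, PBE0-D3(BJ)/def2-SVP//B3LYP-D3(BJ)/def2-SVP raises the barrier, counted from the reactant at its lowest located minimum, by 3.2 kcal/mol, both in electronic energy in the gas phase. For the third, set against B3LYP-D3(BJ)/def2-SVP, ωB97X-D/def2-SVP//B3LYP-D3(BJ)/def2-SVP raises the barrier, counted from the reactant at its lowest located minimum, by 5.2 kcal/mol, both in electronic energy in the gas phase. For the last level, set against B3LYP-D3(BJ)/def2-SVP, ωB97M-V/def2-TZVP//B3LYP-D3(BJ)/def2-SVP raises the barrier, counted from the reactant at its lowest located minimum, by 3.2 kcal/mol, both in electronic energy in the gas phase.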